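How far does the barrier of this step depend on the level at which it is computed?

Let us start with the bonds in `C[N+:1](=[CH2:4])[N-:6]C(=O)C(F)(F)F.Fc1cccc([C:9]#[CH:2])c1>>C[N:1]1[CH2:4][C:9](c2cccc(F)c2)=[CH:2][N:6]1C(=O)C(F)(F)F`. Two bonds form, C4-C9 and N6-C2. C4-N1, drawn double on the left, drops to a single bond. C9-C2 is drawn triple on the left and double on the right. The product holds a five-membered ring of N1, C4, C9, C2 and N6. The step drawn here, read from left to right, is a 1,3-dipolar cycloaddition of an azomethine imine to an alkyne.

The saddle point and the minima on both sides were optimised at B3LYP-D3(BJ)/def2-SVP. Every other level is a single point on those geometries. That leaves three open questions. How high is the barrier at each level? What reaction energy does each level give? And how far does each level stand from the level of the geometry?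

Energies need a convention: unless something else is named, an energy here is an electronic energy at B3LYP-D3(BJ)/def2-SVP in the gas phase and a barrier is counted from the separated molecules. The optimised saddle point has a barrier that comes to 7.1 kcal/mol above the separated molecules, in electronic energy at B3LYP-D3(BJ)/def2-SVP in the gas phase. Now take the other levels by name, two that share a functional, then two that share another, then one of its own. The opening single point gives a barrier that comes to 14.8 kcal/mol above the separated molecules, in electronic energy at B3LYP/6-31G(d)//B3LYP-D3(BJ)/def2-SVP in the gas phase. Its partner, with a new basis set, gives a barrier that comes to 16.1 kcal/mol above the separated molecules, in electronic energy at B3LYP/def2-SVP//B3LYP-D3(BJ)/def2-SVP in the gas phase. The next pair opens with a barrier that comes to 8.7 kcal/mol above the separated molecules, in electronic energy at M06-2X/6-31G(d)//B3LYP-D3(BJ)/def2-SVP in the gas phase. Its partner has a barrier that comes to 10.8 kcal/mol above the separated molecules, in electronic energy at M06-2X/6-311+G(d,p)//B3LYP-D3(BJ)/def2-SVP in the gas phase. The remaining level shows a barrier that comes to 8.7 kcal/mol above the separated molecules, in electronic energy at PBE0-D3(BJ)/def2-TZVP//B3LYP-D3(BJ)/def2-SVP in the gas phase.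

Now the two ends of the step, in the same order. The optimised structures themselves give a -62.0 kcal/mol reaction energy between the separate, relaxed molecules of the two sides, in electronic energy at B3LYP-D3(BJ)/def2-SVP in the gas phase. The opening single point has a -53.9 kcal/mol reaction energy between the separate, relaxed molecules of the two sides, in electronic energy at B3LYP/6-31G(d)//B3LYP-D3(BJ)/def2-SVP in the gas phase. Its partner has a -53.9 kcal/mol reaction energy between the separate, relaxed molecules of the two sides, in electronic energy at B3LYP/def2-SVP//B3LYP-D3(BJ)/def2-SVP in the gas phase. The next pair opens with a -63.4 kcal/mol reaction energy between the separate, relaxed molecules of the two sides, in electronic energy at M06-2X/6-31G(d)//B3LYP-D3(BJ)/def2-SVP in the gas phase. Its partner shows a -57.2 kcal/mol reaction energy between the separate, relaxed molecules of the two sides, in electronic energy at M06-2X/6-311+G(d,p)//B3LYP-D3(BJ)/def2-SVP in the gas phase. The remaining level gives a -63.8 kcal/mol reaction energy between the separate, relaxed molecules of the two sides, in electronic energy at PBE0-D3(BJ)/def2-TZVP//B3LYP-D3(BJ)/def2-SVP in the gas phase.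

Next, set the levels against the level of the geometry, one at a time. Take the opening single point: going from B3LYP-D3(BJ)/def2-SVP to B3LYP/6-31G(d)//B3LYP-D3(BJ)/def2-SVP, in electronic energy in the gas phase, raises the barrier, counted from the separated molecules, by 7.7 kcal/mol. For the next pair, going from B3LYP-D3(BJ)/def2-SVP to M06-2X/6-31G(d)//B3LYP-D3(BJ)/def2-SVP, in electronic energy in the gas phase, raises the barrier, counted from the separated molecules, by 1.6 kcal/mol. Its partner comes next: going from B3LYP-D3(BJ)/def2-SVP to M06-2X/6-311+G(d,p)//B3LYP-D3(BJ)/def2-SVP, in electronic energy in the gas phase, raises the barrier, counted from the separated molecules, by 3.7 kcal/mol. For the remaining level, going from B3LYP-D3(BJ)/def2-SVP to PBE0-D3(BJ)/def2-TZVP//B3LYP-D3(BJ)/def2-SVP, in electronic energy in the gas phase, raises the barrier, counted from the separated molecules, by 1.6 kcal/mol.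

And what does the dispersion term do on its own? At B3LYP-D3(BJ)/def2-SVP, in electronic energy, the D3(BJ) dispersion term lowers the barrier, counted from the separated molecules, by 9.0 kcal/mol.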